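`Br[C:1]#[N+:9][O-:2].COC(=O)[C:4](CO)=[CH2:3]`

Five atoms make up the ring in which the bonds change at the saddle point: C1, N9 and O2 from one molecule, C3 and C4 from the other. The three-atom piece is `Br[C:1]#[N+:9][O-:2]`, a chain with bromine on C1, a formal positive charge on N9 and a formal negative charge on O2. Its partner is `COC(=O)[C:4](CO)=[CH2:3]`, an alkene whose C4 carries a methyl ester group and a hydroxymethyl group, while C3 is a plain methylene end.

Two bonds form. C1-C4 is a new bond between the brominated carbon and the substituted alkene carbon. O2-C3 is a new bond between the oxygen and the methylene end. In the drawn structures C1-N9 drops to a double bond, and C4-C3 drops to a single bond. The product is `COC(=O)[C@@:4]1(CO)[C:1](Br)=[N:9][O:2][CH2:3]1`, in which C4 has become a carbon with four different neighbours and the formal charges are gone. At the saddle point the ester carbonyl group is s-trans to the reacting C4-C3 double bond.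

For somebody who wants to use such a result, the practical matter is the height of the barrier, and a barrier always belongs to some level of theory. The saddle point and the minima on both sides were optimised at B3LYP-D3(BJ)/def2-SVP, and the other levels were applied to those same structures. How much does the barrier of this one step depend on the level that is chosen? Which way does each change of level move it, and by how much?

The convention comes before any energy: what follows is electronic energy at B3LYP-D3(BJ)/def2-SVP in the gas phase wherever nothing else is named, with each barrier counted from the separated molecules.

The shifts are taken one level after another, starting from the level of the geometries. According to the calculation, going from B3LYP-D3(BJ)/def2-SVP to B3LYP/6-31G(d)//B3LYP-D3(BJ)/def2-SVP, in electronic energy in the gas phase, raises the barrier, counted from the separated molecules, by 6.7 kcal/mol. With the next level, going from B3LYP-D3(BJ)/def2-SVP to M06-2X/6-31G(d)//B3LYP-D3(BJ)/def2-SVP, in electronic energy in the gas phase, raises the barrier, counted from the separated molecules, by 3.5 kcal/mol. Then comes the third, and here going from B3LYP-D3(BJ)/def2-SVP to PBE0-D3(BJ)/def2-SVP//B3LYP-D3(BJ)/def2-SVP, in electronic energy in the gas phase, moves the barrier, counted from the separated molecules, by 0.6 kcal/mol, which counts as about the same. Keeping that name but changing the basis set, going from B3LYP-D3(BJ)/def2-SVP to PBE0-D3(BJ)/def2-TZVP//B3LYP-D3(BJ)/def2-SVP, in electronic energy in the gas phase, raises the barrier, counted from the separated molecules, by 3.7 kcal/mol. For the remaining level, going from B3LYP-D3(BJ)/def2-SVP to ωB97M-V/def2-TZVP//B3LYP-D3(BJ)/def2-SVP, in electronic energy in the gas phase, raises the barrier, counted from the separated molecules, by 5.6 kcal/mol.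

What, then, are the barriers themselves for this ring closure? In the same order of levels, on the geometries optimised at B3LYP-D3(BJ)/def2-SVP, the saddle point's and those of the minima on both sides, the barrier in electronic energy above the separated molecules in the gas phase comes to 2.7 kcal/mol at B3LYP-D3(BJ)/def2-SVP, 9.4 kcal/mol at B3LYP/6-31G(d), 6.2 kcal/mol at M06-2X/6-31G(d), 3.4 kcal/mol at PBE0-D3(BJ)/def2-SVP, 6.4 kcal/mol at PBE0-D3(BJ)/def2-TZVP and 8.3 kcal/mol at ωB97M-V/def2-TZVP.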